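`C[O:6][C:1][O:7]C.C[SiH3:5]`

Two methoxy groups sit on the reacting carbon C1, joined through O6 and O7, and a methyl group sits on the reacting silicon Si5. The step as drawn is `C[O:6][C:1][O:7]C.C[SiH3:5]>>C[O:6][C@@H:1]([O:7]C)[SiH2:5]C`. As drawn, from left to right, this step is an insertion of a singlet carbene into the Si-H bond of a hydrosilane. The left side holds two separate molecules. One is the carbene `C[O:6][C:1][O:7]C`, dimethoxycarbene, in which C1 carries no hydrogen and has just two bonds. The other is the silane `C[SiH3:5]`, methylsilane, with three hydrogens on Si5, one of them named H5. The right side holds a single molecule, `C[O:6][CH:1]([O:7]C)[SiH2:5]C`, a silane in which Si5 now carries a carbon bearing both methoxy groups. Two bonds are new there: C1-Si5 forms, joining the two molecules, and C1-H5 forms, placing a hydrogen on the former carbene carbon. One bond is gone: Si5-H5 breaks. C1 has two bonds on the left and four on the right, whereas Si5 has four on each side. No formal charge is drawn on any atom of either side. The geometries, the harmonic frequencies and the energies all come from one level, B3LYP-D3(BJ)/def2-SVP in the gas phase; throughout this class two molecules become one; a reaction energy here is the product side's energy less the reactant side's, taken between the separate, relaxed molecules of the two sides. The correction of this step is +4.0 kcal/mol: its reaction energy is -42.7 kcal/mol in electronic energy and -38.7 kcal/mol with zero-point energy. Every vibration keeps some energy even at absolute zero, its zero-point energy; two molecules end as one, so free motion has turned into further vibrations, and the product side holds more zero-point energy. For the 22,029 computed steps of whatever class in which two molecules become one, the largest with 28 non-hydrogen atoms, the middle one of the corrections is +4.5 kcal/mol; four in five stay between +3.4 kcal/mol and +5.6 kcal/mol; without a class to go by, the estimate is the electronic reaction energy plus 4.5 kcal/mol, give or take 1.1 kcal/mol. That margin comes from the classes counted, most of them cycloadditions, and holds less often outside them. Narrowed to this class (39 counted steps) the median correction is +5.0 kcal/mol and four in five fall between +4.4 kcal/mol and +5.6 kcal/mol; this step lies under that range. With the class known, add 5.0 kcal/mol to a further step's electronic reaction energy to get the one with zero-point energy, with a margin of 0.6 kcal/mol, that range's farthest reach from its median; such a margin covers the correction alone and says nothing of how accurate either reaction energy is. For this step the coarser estimate is -38.2 kcal/mol, the computed value -38.7 kcal/mol: 0.5 kcal/mol away, inside the coarser rule's margin of 1.1 kcal/mol. The class's rule yields -42.7 kcal/mol plus 5.0 kcal/mol, that is -37.7 kcal/mol, and leaves 1.0 kcal/mol to the computed -38.7 kcal/mol: outside the class's margin of 0.6 kcal/mol; here the coarser rule comes nearer.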